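`CC(C)O/[CH:1]=[CH:7]\[CH2:2][O:6][C:4](C(F)(F)F)=[NH:5]`

The bonds to be made and broken, N5-C1 and O6-C2, are marked by the atom labels in `CC(C)O/[CH:1]=[CH:7]\[CH2:2][O:6][C:4](C(F)(F)F)=[NH:5]>>CC(C)O[C@H:1]([CH:7]=[CH2:2])[NH:5][C:4](C(F)(F)F)=[O:6]`. The step drawn here, read from left to right, is a [3,3]-sigmatropic rearrangement of an allylic imidate to an amide (the Overman type). The reactant is an imidate: C4 carries a trifluoromethyl group, a double bond to N5, which bears one hydrogen, and a single bond to O6. O6 is bonded to C2, a methylene carbon, and C2 to C7, which is doubly bonded to C1. C1 carries one hydrogen and an isopropoxy group, and that group stands cis to C2 across the C7-C1 double bond. The new bond N5-C1 joins the imidate nitrogen to the alkene carbon that bears the isopropoxy group, and O6-C2 is lost at the other end of the allyl unit. C4-O6 rises to a double bond and N5-C4 drops to a single bond. C2-C7 rises to a double bond and C7-C1 drops to a single bond. The product is a trifluoroacetamide whose nitrogen N5 bears one hydrogen. Its C1 is a stereocentre, drawn as one enantiomer, carrying N5, the isopropoxy group, a hydrogen and a vinyl group made of C7 and C2. Every barrier here is an electronic energy at B3LYP-D3(BJ)/def2-SVP; each barrier stands above the reactant at its lowest located minimum; a solvent model enters by single points alone, on the geometries optimised in the gas phase. This step's barrier stands at 23.5 kcal/mol in the gas phase and at 22.0 kcal/mol in a conductor-like polarizable continuum model of toluene, and the shift is -1.5 kcal/mol. Across the 395 steps counted in this class, the barrier shifts by a median of -1.0 kcal/mol, in eight of ten steps by -1.7 kcal/mol to -0.2 kcal/mol; this step is one of the counted; it lies within that span. If a further step of this class is in question, the estimate of the barrier in the conductor-like model of toluene is the value in the gas phase less 1.0 kcal/mol, the margin being 0.8 kcal/mol, the span's greatest distance from the median; the margin speaks of the shift alone and leaves open whether the continuum model is right; the margin of this class is larger than half of its median shift (0.8 kcal/mol against 1.0 kcal/mol): in eight of ten counted steps the barrier shifts the same way, by -1.7 kcal/mol at one end and -0.2 kcal/mol at the other. Taking this step as the case, 23.5 kcal/mol less 1.0 kcal/mol is 22.5 kcal/mol; in the conductor-like model of toluene the calculation finds 22.0 kcal/mol, and that leaves 0.5 kcal/mol, inside the margin; with nothing taken off the gap would be 1.5 kcal/mol.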